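`C[C:8]([O:1][C@H:4](c1ccc([N+](=O)[O-])cc1)[CH:9]=[CH2:7])=[NH:2]`

A: C4 carries a nitrophenyl ring and the vinyl group C9-C7. O1 links C4 to C8, and C8 also bears a methyl group and the nitrogen N2, which holds one hydrogen. The step as drawn: `C[C:8]([O:1][C@H:4](c1ccc([N+](=O)[O-])cc1)[CH:9]=[CH2:7])=[NH:2]>>C[C:8](=[O:1])[NH:2][CH2:7]/[CH:9]=[CH:4]/c1ccc([N+](=O)[O-])cc1`.

A: The step drawn here, read from left to right, is a [3,3]-sigmatropic rearrangement of an allylic imidate to an amide (the Overman type).

B: What changes between the two sides?

A: N2-C7 forms and O1-C4 breaks. C8-O1 rises to a double bond and N2-C8 drops to a single bond. C4-C9 rises to a double bond and C9-C7 drops to a single bond. At the saddle point the reacting atoms form a ring of six atoms, a chair.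

B: What would one expect from the structures alone?

A: The forecaster reasoned that positive character should build at C4 and spread into the ring. It reasoned that the nitro group should weaken this help and push the barrier a little up. It thought the nitrogen should be a fairly good nucleophile. The forecaster argued that the amide should be much more stable than the imidate. It argued that the new alkene should gain conjugation with the ring. Both effects were expected to add up to a strongly downhill step.

B: How high is the saddle point, then?

A: First the convention: energies are given in electronic energy at ωB97M-V/def2-TZVP//B3LYP-D3(BJ)/def2-SVP in the gas phase and a barrier is counted from the reactant at its lowest located minimum, unless something else is named. The saddle point has a barrier of 39.7 kcal/mol above the reactant at its lowest located minimum, in electronic energy at ωB97M-V/def2-TZVP//B3LYP-D3(BJ)/def2-SVP in the gas phase.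

A: The blind forecast of 28.0 kcal/mol for the barrier in electronic energy above the reactant at its lowest located minimum at ωB97M-V/def2-TZVP//B3LYP-D3(BJ)/def2-SVP in the gas phase turned out 11.7 kcal/mol too low.

B: Now the vibrations. What comes with the zero-point term?

A: The calculation gives a barrier of 38.3 kcal/mol above the reactant at its lowest located minimum, in electronic energy with zero-point energy at ωB97M-V/def2-TZVP//B3LYP-D3(BJ)/def2-SVP in the gas phase.

B: What is the enthalpy of activation?

A: The enthalpy of activation is the difference in enthalpy between the saddle point and the reactant. Here it comes to a barrier of 38.0 kcal/mol above the reactant at its lowest located minimum, in enthalpy at ωB97M-V/def2-TZVP//B3LYP-D3(BJ)/def2-SVP in the gas phase.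

B: And the free energy?

A: That step brings a barrier of 39.4 kcal/mol above the reactant at its lowest located minimum, in free energy (harmonic, 1 atm) at ωB97M-V/def2-TZVP//B3LYP-D3(BJ)/def2-SVP in the gas phase. Going from electronic energy to free energy (harmonic, 1 atm) at B3LYP-D3(BJ)/def2-SVP in the gas phase moves the barrier, counted from the reactant at its lowest located minimum, by 0.3 kcal/mol: the two values count as about the same.

B: What about the low modes?

A: Their treatment leads to a barrier of 38.9 kcal/mol above the reactant at its lowest located minimum, in free energy (low modes after Grimme, 1 atm) at ωB97M-V/def2-TZVP//B3LYP-D3(BJ)/def2-SVP in the gas phase.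

B: And the standard state?

A: The saddle point then stands at a barrier of 39.4 kcal/mol above the reactant at its lowest located minimum, in free energy (harmonic, 1 M) at ωB97M-V/def2-TZVP//B3LYP-D3(BJ)/def2-SVP in the gas phase.

B: Can the count start somewhere else?

A: Yes, on the path itself. From there the climb comes out as a barrier of 31.8 kcal/mol above the minimum at the reactant end of the path, in electronic energy at ωB97M-V/def2-TZVP//B3LYP-D3(BJ)/def2-SVP in the gas phase.

B: Where does the step lead?

A: The path closes with a -30.5 kcal/mol reaction energy between the minima at the two ends of the path, in electronic energy at B3LYP-D3(BJ)/def2-SVP in the gas phase. Its ends also show a -26.1 kcal/mol reaction energy between the minima at the two ends of the path, in electronic energy at ωB97M-V/def2-TZVP//B3LYP-D3(BJ)/def2-SVP in the gas phase. The whole step delivers a -18.1 kcal/mol reaction energy between the reactant and the product, each at its lowest located minimum, in electronic energy at ωB97M-V/def2-TZVP//B3LYP-D3(BJ)/def2-SVP in the gas phase. The blind forecast of -22.0 kcal/mol for the reaction energy in electronic energy between the reactant and the product, each at its lowest located minimum at ωB97M-V/def2-TZVP//B3LYP-D3(BJ)/def2-SVP in the gas phase turned out 3.9 kcal/mol too low.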